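`C1CC([C@@H:2]([CH2:9][CH:3]=[CH2:5])[CH:1]=[CH2:4])C1>>C1CC(/[CH:2]=[CH:1]/[CH2:4][CH2:5][CH:3]=[CH2:9])C1`

`c1ccc(O[C@H:2]([CH2:9][CH:3]=[CH2:5])[CH:1]=[CH2:4])cc1>>c1ccc(O/[CH:2]=[CH:1]/[CH2:4][CH2:5][CH:3]=[CH2:9])cc1`

Read from left to right, both reactions drawn here are of one class: each is a Cope rearrangement.

The single change between the two structures lies on C2. The cyclobutyl member carries there a cyclobutyl group, a saturated ring of four carbons attached through one ring carbon; the phenoxy member carries a phenoxy group, a benzene ring attached through an oxygen atom. The rest of the drawing is common to both. C2 also bears one hydrogen, a vinyl unit with C1-C4 as its double bond, and an allyl unit in which C9 is joined to C3, with C5-C3 as the double bond. Each reactant is a diene whose two double bonds are separated by C2 and C9. In both reactions, C5-C4 forms and C9-C2 breaks. C2-C1 and C3-C9 each rise to a double bond, and C1-C4 and C5-C3 each drop to a single bond. The reacting atoms form a ring of six atoms: C2, C9, C3, C5, C4 and C1. The changed group thus sits directly on a reacting atom, C2, which gives up its bond to C9. Each product is again a diene: the group remains on C2, now an alkene carbon, trans to C4 across C2-C1. C4 and C5 are adjacent methylene carbons, and C3-C9 is a terminal vinyl end.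

Every barrier below is an electronic energy in the gas phase; one set of geometries, from B3LYP-D3(BJ)/def2-SVP, serves both levels; for either member a barrier is the height above the reactant at its lowest located minimum; no lower barrier is named where the two lie within 1.0 kcal/mol.

The cyclobutyl member's barrier stands at 35.2 kcal/mol and the phenoxy member's at 36.5 kcal/mol at M06-2X/def2-TZVP, a gap of 1.3 kcal/mol with the cyclobutyl member as the lower.

At ωB97M-V/def2-TZVP one finds a barrier of 37.5 kcal/mol for the cyclobutyl member and of 39.0 kcal/mol for the phenoxy member; the cyclobutyl member's is the lower by 1.5 kcal/mol.

Between M06-2X/def2-TZVP and ωB97M-V/def2-TZVP the two barriers move by +2.3 kcal/mol (the cyclobutyl member) and +2.5 kcal/mol (the phenoxy member); the phenoxy member's barrier less the cyclobutyl member's makes a gap of +1.3 kcal/mol before the change and of +1.5 kcal/mol after, a move of 0.2 kcal/mol.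

Among 249 counted pairs that 192 reactions of the class form, 2.4 kcal/mol is the median size of a barrier's move and 0.3 kcal/mol that of a gap's; eight of ten gaps move by 0.5 kcal/mol or less; of the 147 pairs whose gap is called at M06-2X/def2-TZVP, the order at ωB97M-V/def2-TZVP is the same in 133, the reverse in none and too close to call in 14; this pair is one of those counted.

If a further pair of this class is in question, the gap at M06-2X/def2-TZVP stands for the gap at ωB97M-V/def2-TZVP, give or take 0.5 kcal/mol in eight cases of ten; a barrier by itself moves by 2.4 kcal/mol in the median, at least twice as far as a gap (0.3 kcal/mol); what is counted is what the change of level does to a pair's gap, not the error of either level.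

For this pair the gap's move is 0.2 kcal/mol: within the 0.5 kcal/mol that covers eight cases of ten; and the order stands: the lower barrier is the cyclobutyl member's at M06-2X/def2-TZVP and at ωB97M-V/def2-TZVP.

How often such an estimate holds was counted on some computed cases of the class; for further cases it may hold less often.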